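`C[C@@H:1](Cc1ccccc1)[C:3](=O)[CH:6]=[N+:5]=[N-:4]`

Let us start with what stands on the board. C3 is a carbonyl carbon. On one side it carries C1, a stereocentre with a methyl group, a benzyl group and one hydrogen. On the other side it carries C6, which has one hydrogen and the diazo group, with N5 bonded to C6 and N4 at the end of the chain. Here is the whole change as drawn: `C[C@@H:1](Cc1ccccc1)[C:3](=O)[CH:6]=[N+:5]=[N-:4]>>C[C@@H:1](Cc1ccccc1)[CH:6]=[C:3]=O.[N:5]#[N:4]`. The step drawn here, read from left to right, is a Wolff rearrangement.

Reading across the arrow, C1-C6 forms, C1-C3 breaks and C6-N5 breaks. C3-C6 gains double-bond character. So C1 moves from C3 over to C6, C3 stays bonded to its oxygen, and the two nitrogen atoms leave as `N#N`. The organic product is `C[C@H](C=C=O)Cc1ccccc1`.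

Now let us put our questions up. How high is the saddle point of this step? From which starting point do we count it? How far does the number move when the same structures go to other levels? And where does the step end?

On this board, energies are given in electronic energy at ωB97M-V/def2-TZVP//B3LYP-D3(BJ)/def2-SVP in the gas phase, unless something else is named, and a barrier is counted from the reactant at its lowest located minimum. With that convention, the saddle point carries a barrier in electronic energy above the reactant at its lowest located minimum at ωB97M-V/def2-TZVP//B3LYP-D3(BJ)/def2-SVP in the gas phase that comes to 33.3 kcal/mol.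

We can also start the count where the path itself begins, and then we write down a barrier in electronic energy above the minimum at the reactant end of the path at ωB97M-V/def2-TZVP//B3LYP-D3(BJ)/def2-SVP in the gas phase that comes to 33.3 kcal/mol.

Next we keep the structures and change the level. The barrier in electronic energy above the reactant at its lowest located minimum in the gas phase, always with the saddle point and the minima on both sides as optimised at B3LYP-D3(BJ)/def2-SVP, comes to 41.6 kcal/mol at B3LYP-D3(BJ)/def2-SVP, 36.2 kcal/mol at M06-2X/6-311+G(d,p), 38.8 kcal/mol at M06-2X/6-31G(d), 43.5 kcal/mol at ωB97X-D/def2-SVP and 33.3 kcal/mol at ωB97M-V/def2-TZVP.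

Let us set each of three of these against the level of the geometries. To begin with, going from B3LYP-D3(BJ)/def2-SVP to M06-2X/6-31G(d)//B3LYP-D3(BJ)/def2-SVP, in electronic energy in the gas phase, lowers the barrier, counted from the reactant at its lowest located minimum, by 2.8 kcal/mol. Then, going from B3LYP-D3(BJ)/def2-SVP to M06-2X/6-311+G(d,p)//B3LYP-D3(BJ)/def2-SVP, in electronic energy in the gas phase, lowers the barrier, counted from the reactant at its lowest located minimum, by 5.4 kcal/mol. And for the third, going from B3LYP-D3(BJ)/def2-SVP to ωB97X-D/def2-SVP//B3LYP-D3(BJ)/def2-SVP, in electronic energy in the gas phase, raises the barrier, counted from the reactant at its lowest located minimum, by 1.9 kcal/mol.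

That leaves the far end of the path. The step has a reaction energy in electronic energy between the minima at the two ends of the path at B3LYP-D3(BJ)/def2-SVP in the gas phase that comes to -23.4 kcal/mol. It also has a reaction energy in electronic energy between the minima at the two ends of the path at ωB97M-V/def2-TZVP//B3LYP-D3(BJ)/def2-SVP in the gas phase that comes to -33.4 kcal/mol.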